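Start with what you can read off the drawing: `O=[C:9](O)[C:6](=[C:3]=[NH:8])[OH:5]>>[H]/[N:8]=[C:3]([C:9](=O)O)/[C-:6]=[O+:5]/[H]`. What sits on C6? A hydroxyl group through O5, a carboxylic acid group through C9, and a double bond to C3. And on C3? That carbon has two neighbours, C6 and N8, with a double bond to each, and N8 carries one hydrogen. What are you looking at, then? One neutral open chain of three carbons and a nitrogen, with C6 in the middle of the carbons and no formal charge anywhere.

In this step a carbon-carbon bond forms, a carbon-carbon bond breaks, a carbon-oxygen single bond becomes a double bond and a carbon-carbon double bond becomes a single bond; the steps of its class, steps that start from one molecule, taken from a public data set and computed anew, all share this pattern of bonds between the same elements. Of a structure only the changing bonds, and which of them have an atom in common, decide on membership; 10 non-hydrogen atoms is the largest member's size.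

Which bonds are these in your structure? C9-C6 breaks and C9-C3 forms. C6-O5 rises to a double bond, and C6-C3 drops to a single bond. Where do the reacting atoms stand at the saddle point? C3, C6 and C9 form a ring of three atoms there, with N8 and O5 outside it. What is new in the product, an isomer of the reactant? C3 is now the middle carbon and bears the carboxylic acid group, C6 and N8. C6 carries a formal negative charge and a double bond to O5, and O5 carries a hydrogen and a formal positive charge.

Both barriers are electronic energies in the gas phase, counted from the minimum at the reactant end of the path, on geometries from B3LYP-D3(BJ)/def2-SVP. Between M06-2X/def2-TZVP and ωB97M-V/def2-TZVP this step's barrier moves by -1.4 kcal/mol: from 60.8 kcal/mol to 59.4 kcal/mol. Of its class 73 steps are computed alike: for them that move has a median of -1.0 kcal/mol, and eight of ten lie between -1.7 kcal/mol and 0.0 kcal/mol: this step lies inside that span. Take the barrier at M06-2X/def2-TZVP of a next step computed alike and add the median of its class; the barrier at ωB97M-V/def2-TZVP should lie within 1.0 kcal/mol of that: it held in eight of ten or more of these steps. Taken as it is, this step's barrier at M06-2X/def2-TZVP misses the one at ωB97M-V/def2-TZVP by 1.4 kcal/mol; adding the median gives 59.8 kcal/mol and leaves 0.4 kcal/mol: within the allowance. The 73 steps counted include this step.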